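What the forecaster could see was the pair of drawn reactants, the pair of drawn products, the bonds that change, and the method by which the numbers were to be obtained. What it could not see was any number of the calculation. The reactants are `C[O:9][C:6](C)(O)[OH:2]` and `[H]/[N:3]=[N:8]\[H]`; the products are `C[C:6](O)=[O:2]` and `C[O:9][NH:8][NH2:3]`. Read off the drawings, N3-H2 forms and N8-O9 forms, while H2-O2 breaks and O9-C6 breaks. The bond C6-O2 rises to a double bond, and N8-N3 drops to a single bond. The reacting atoms make up a ring of six atoms at the transition state.

On the barrier, the forecaster reasoned that O9 would have to attack a nitrogen that carries a lone pair and should be only weakly electrophilic. It expected repulsion between the lone pairs on O9 and N8 to add to the cost. The forecaster thought that the remaining hydroxyl group and O2 would ease the loss of the methoxy oxygen from C6. It also expected that a proton arriving on N3 would make N8 a readier target. The forecaster judged that related additions to a nitrogen-nitrogen double bond should be costly, and it expected the attraction between the two reactants to offset that cost only slightly. On the geometry, the forecaster pictured H2 sitting mostly on N3 at the transition state. The distance from N8 to O9 was expected to be stretched beyond a normal single bond. The forecaster reasoned that a transferred proton, a broken bond at C6 and an incomplete bond at N8 should amount to a central transition state.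

Bond orders (Wiberg, IAO basis) and IAO charges are ours, at B3LYP-D3(BJ)/def2-SVP on the geometries of the RGD1 data set. The saddle point and the energies are that set's own: electronic energies at B3LYP-D3/TZVP in the gas phase, each side as the set optimised it, each molecule on its own. The set assigned the saddle point to this reaction with a trained classifier, and it reports no path followed from it at a DFT level.

The geometry of the saddle point comes before the energies, and the proton is the natural place to begin. The optimised structure has N3-H2 at 1.22 Å at the transition state, and on that length the forecast of 1.15 Å for N3-H2 was 0.07 Å too short, which counts as a hit. On the other side of the proton, the structure shows H2-O2 at 1.27 Å. The heavy-atom contacts of the ring are next. The calculation places N8-O9 at 2.12 Å. The forecast of 1.95 Å for N8-O9 was 0.17 Å too short. The bond from the methoxy oxygen to carbon appears as O9-C6 at 1.93 Å.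

Bond orders describe the same picture in another currency. For the two forming bonds, the bond order of N3-H2 at the transition state, 0.51, is larger than that of N8-O9, 0.31. For the two breaking bonds, the bond order of H2-O2 at the transition state, 0.38, and that of O9-C6, 0.39, are about the same. The two bonds that only change their order stand at a C6-O2 bond order of 1.35 at the transition state and an N8-N3 bond order of 1.68.

Each bond order can be set against its values in the reactants and the products. As shares of the change, N3-H2 has made 56% of its change in bond order at the transition state, and N8-O9 has made 35% of its change in bond order. For the breaking pair, H2-O2 has made 56% of its change in bond order, and O9-C6 has made 57% of its change in bond order. Set side by side, at the transition state, N3-H2, H2-O2 and O9-C6 are about equally far along, and at the transition state, O9-C6 is further along than N8-O9. Over the whole ring, the four forming and breaking bonds have made 51% of their change in bond order on average at the transition state. As to where the saddle point stands between the two sides, the blind forecast that the transition state would be central holds: this is a central transition state.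

The energies remain. Between the two sides the data set has a reaction energy that comes to 7.8 kcal/mol. For the back reaction there is a 16.9 kcal/mol reverse barrier above the separate products. In the forward direction the calculation finds a barrier of 24.7 kcal/mol above the separate reactants; the blind forecast of 45.0 kcal/mol for the barrier was 20.3 kcal/mol too high.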